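`CCS/[CH:3]=[CH:9]/[CH:5]=[CH2:1].[CH2:8]=[CH2:4]`

Two bonds have to be made: C1-C8 forms and C3-C4 forms. No bond is broken outright. The partners are the diene `C=C/C=C/SCC`, written with labels as `CCS/[CH:3]=[CH:9]/[CH:5]=[CH2:1]`, and ethene `C=C`, written as `[CH2:8]=[CH2:4]`.

What happens to the bonds between the reacting atoms? C1-C5 drops to a single bond, and C9-C3 drops to a single bond. C8-C4 drops to a single bond as well. In the middle of the diene, C5-C9 rises to a double bond. The product is `CCS[C@@H:3]1[CH:9]=[CH:5][CH2:1][CH2:8][CH2:4]1`, a cyclohexene in which C3 bears the ethylthio group.

What shape does the saddle point have? The reacting atoms C1, C5, C9, C3, C4 and C8 form a ring of six atoms there. This saddle point and the minima on both sides of it were optimised at B3LYP-D3(BJ)/def2-SVP in the gas phase. Every other level named below is a single point on those structures.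

How high is the barrier, and how does the number differ between the levels? A convention comes before any energy: barriers are counted from the separated molecules; unless something else is named they are given in electronic energy, in the gas phase, at B3LYP-D3(BJ)/def2-SVP.

What does each level give for the climb? In the calculation, with the saddle point and the minima on both sides kept as optimised at B3LYP-D3(BJ)/def2-SVP, the barrier in electronic energy above the separated molecules in the gas phase comes to 16.5 kcal/mol at B3LYP-D3(BJ)/def2-SVP, 19.9 kcal/mol at B3LYP-D3(BJ)/def2-TZVP and 21.3 kcal/mol at M06-2X/def2-TZVP.

What is the reaction energy at the geometry's own level? The computed value is a reaction energy of -46.0 kcal/mol in electronic energy between the separate, relaxed molecules of the two sides at B3LYP-D3(BJ)/def2-SVP in the gas phase. With the other basis set and the same functional, the ring closure has a reaction energy of -38.0 kcal/mol in electronic energy between the separate, relaxed molecules of the two sides at B3LYP-D3(BJ)/def2-TZVP//B3LYP-D3(BJ)/def2-SVP in the gas phase. The remaining level assigns it a reaction energy of -44.2 kcal/mol in electronic energy between the separate, relaxed molecules of the two sides at M06-2X/def2-TZVP//B3LYP-D3(BJ)/def2-SVP in the gas phase.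

How does each single point stand against the geometry's own level in the barrier? Taking the levels in the same order, going from B3LYP-D3(BJ)/def2-SVP to B3LYP-D3(BJ)/def2-TZVP//B3LYP-D3(BJ)/def2-SVP, in electronic energy in the gas phase, raises the barrier, counted from the separated molecules, by 3.4 kcal/mol. For the remaining level, going from B3LYP-D3(BJ)/def2-SVP to M06-2X/def2-TZVP//B3LYP-D3(BJ)/def2-SVP, in electronic energy in the gas phase, raises the barrier, counted from the separated molecules, by 4.8 kcal/mol.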